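In `C[Si](C)(C)/[CH:3]=[CH:9]\[CH2:4][SiH3:8]>>C[Si](C)(C)[C@H:3]([CH:9]=[CH2:4])[SiH3:8]`, where does Si8 stand between C4 and C3 at the transition state? As drawn, from left to right, this step is a 1,3-silyl shift of an allylsilane. In the reactant, Si8 carries three hydrogens and is bonded to C4, a methylene carbon attached to C9. C9 is double-bonded to C3, which bears the trimethylsilyl group. In the product, C3 holds both silicon groups, and C4 is the terminal carbon of a vinyl group. The Si8-C3 bond forms and the Si8-C4 bond breaks. In the same step, C9-C3 drops to a single bond and C4-C9 rises to a double bond. How long are the two silicon-carbon bonds at the saddle point, and how high is the climb to reach it?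

The optimised structure has 2.34 Å for Si8-C3 and 2.31 Å for Si8-C4 at the transition state. The two ends of the path have Si8-C4 at 1.90 Å at the reactant end of the path and Si8-C3 at 1.89 Å at the product end of the path. By bond order is meant the Wiberg bond order in the IAO basis, by charge the IAO charge, at B3LYP-D3(BJ)/def2-SVP. How far has each silicon-carbon bond changed at the saddle point? Si8-C4 stands at 71% of its change in bond order at the transition state, and Si8-C3 stands at 26% of its change in bond order. Si8-C4 is further along than Si8-C3 at the transition state. The carbon frame has a bond order of 1.30 for C4-C9 at the transition state and a bond order of 1.28 for C9-C3. On average the two forming and breaking bonds stand at 49% of their change in bond order, and the saddle point is central. Along the path the bonds change in one stage.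

How is charge shared among the three reacting atoms on the way to the saddle point? The migrating silicon has a charge of 0.64 e on Si8 at the reactant end of the path and a charge of 0.75 e on Si8 at the transition state. The carbon it leaves has a charge of -0.51 e on C4 at the reactant end of the path and a charge of -0.44 e on C4 at the transition state. The carbon it joins has a charge of -0.45 e on C3 at the reactant end of the path and a charge of -0.58 e on C3 at the transition state.

Energies remain. Unless something else is named, an energy here is an electronic energy at ωB97M-V/def2-TZVP on geometries from B3LYP-D3(BJ)/def2-SVP in the gas phase, and a barrier is counted from the reactant at its lowest located minimum. The calculation gives a barrier in electronic energy above the reactant at its lowest located minimum at ωB97M-V/def2-TZVP//B3LYP-D3(BJ)/def2-SVP in the gas phase that comes to 45.6 kcal/mol. For the end of the step, the computed value is a reaction energy of -2.2 kcal/mol in electronic energy between the separate, relaxed molecules of the two sides at ωB97M-V/def2-TZVP//B3LYP-D3(BJ)/def2-SVP in the gas phase.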